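As drawn, the dipole `CC[C:3]#[N+:1][N-:2]C` carries an ethyl group on C3 and a methyl group on N2, with the formally positive N1 between them and the formal negative charge on N2. Its partner `C=[C:8]=[CH2:5]` bears only hydrogen atoms; C8 is its central carbon and C5 one of its methylene ends. In the product `C=[C:8]1[C:3](CC)=[N:1][N:2](C)[CH2:5]1` the C3-C8 bond forms and the N2-C5 bond forms. The ring so closed has five members, and the second methylene end of the cumulene remains outside it as a double bond on C8.

The forecaster reasoned that both substituents are mild donors and that the cumulene has no activating group. It reasoned that the reactivity would come from the dipole itself, and that a cumulated double bond should react more readily than an isolated one. A low barrier was therefore expected, somewhat under that of a plain alkene. For the reaction energy the forecaster argued that two pi bonds would be traded for two sigma bonds, and that one of them belongs to a charged, high-energy dipole. It expected a strongly downhill step ending in a ring nearly free of tension.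

A convention has to be fixed at this point: barriers are counted from the separated molecules; unless something else is named they are given in electronic energy, in the gas phase, at ωB97M-V/def2-TZVP//B3LYP-D3(BJ)/def2-SVP. For the saddle point, whose reacting atoms form a ring of five atoms, the calculation gives a barrier of 8.2 kcal/mol in electronic energy above the separated molecules at ωB97M-V/def2-TZVP//B3LYP-D3(BJ)/def2-SVP in the gas phase. The blind forecast of 10.0 kcal/mol for the barrier in electronic energy above the separated molecules at ωB97M-V/def2-TZVP//B3LYP-D3(BJ)/def2-SVP in the gas phase was 1.8 kcal/mol too high, which counts as a hit. The product side comes out with a reaction energy of -82.3 kcal/mol in electronic energy between the separate, relaxed molecules of the two sides at ωB97M-V/def2-TZVP//B3LYP-D3(BJ)/def2-SVP in the gas phase. On this quantity, the blind forecast of -55.0 kcal/mol for the reaction energy in electronic energy between the separate, relaxed molecules of the two sides at ωB97M-V/def2-TZVP//B3LYP-D3(BJ)/def2-SVP in the gas phase was 27.3 kcal/mol too high.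

The same saddle point can be quoted from another starting point. The two partners form a complex on their approach, and from there the computed climb is a barrier of 12.2 kcal/mol in electronic energy above the complex of the two partners at ωB97M-V/def2-TZVP//B3LYP-D3(BJ)/def2-SVP in the gas phase. At the level of the geometries themselves, counted from the complex of the two partners the barrier in electronic energy at B3LYP-D3(BJ)/def2-SVP in the gas phase is 6.2 kcal/mol higher than counted from the separated molecules. The depth of the complex is no sharp number here: in a double-zeta basis close partners borrow each other's basis functions, and that lowers both the complex and the transition state by a few kcal/mol against the separated molecules.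

The level of theory is the next variable. With the structures kept fixed, on the geometries optimised at B3LYP-D3(BJ)/def2-SVP, the saddle point's and those of the minima on both sides, the barrier in electronic energy above the separated molecules in the gas phase comes to 4.6 kcal/mol at B3LYP-D3(BJ)/def2-SVP, 7.1 kcal/mol at B3LYP-D3(BJ)/def2-TZVP, 6.2 kcal/mol at M06-2X/6-31G(d), 6.3 kcal/mol at PBE0-D3(BJ)/def2-TZVP and 8.2 kcal/mol at ωB97M-V/def2-TZVP. Against the geometry's own level, going from B3LYP-D3(BJ)/def2-SVP to B3LYP-D3(BJ)/def2-TZVP//B3LYP-D3(BJ)/def2-SVP, in electronic energy in the gas phase, raises the barrier, counted from the separated molecules, by 2.5 kcal/mol. For the second functional, going from B3LYP-D3(BJ)/def2-SVP to M06-2X/6-31G(d)//B3LYP-D3(BJ)/def2-SVP, in electronic energy in the gas phase, raises the barrier, counted from the separated molecules, by 1.5 kcal/mol, and for the third, going from B3LYP-D3(BJ)/def2-SVP to PBE0-D3(BJ)/def2-TZVP//B3LYP-D3(BJ)/def2-SVP, in electronic energy in the gas phase, raises the barrier, counted from the separated molecules, by 1.6 kcal/mol.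

The medium comes last. With the polar continuum, going from the gas phase to a conductor-like polarizable continuum model of acetonitrile at B3LYP-D3(BJ)/def2-SVP, in electronic energy, raises the barrier, counted from the separated molecules, by 1.4 kcal/mol; in the other model of the same solvent, going from the gas phase to the SMD (solvation model based on density) continuum model of acetonitrile at B3LYP-D3(BJ)/def2-SVP, in electronic energy, raises the barrier, counted from the separated molecules, by 1.2 kcal/mol. For the second solvent, going from the gas phase to a conductor-like polarizable continuum model of toluene at B3LYP-D3(BJ)/def2-SVP, in electronic energy, moves the barrier, counted from the separated molecules, by 0.8 kcal/mol, which counts as about the same, and going from the gas phase to the SMD (solvation model based on density) continuum model of toluene at B3LYP-D3(BJ)/def2-SVP, in electronic energy, moves the barrier, counted from the separated molecules, by 0.9 kcal/mol, which counts as about the same.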